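The forecaster thought of the ring before anything else. I write the step down: `C[C:9]1=[CH:4][CH2:6][C:11](c2ccc(C#N)cc2)=[CH:5][CH2:3]1>>C[c:9]1[cH:4][cH:6][c:11](-c2ccc(C#N)cc2)[cH:5][cH:3]1.[H][H]`. The step drawn here, read from left to right, is a loss of dihydrogen from a cyclohexa-1,4-diene to an arene.

I read the drawing. The ring has six atoms, in the order C9, C4, C6, C11, C5, C3. C9 and C4 share a double bond. C11 and C5 share the other one. C3 carries H3 and C6 carries H6. Those two carbons stand opposite each other in the ring. A methyl group sits on C9. A cyanophenyl group sits on C11. Three bonds matter most: C3-H3 breaks, H6-C6 breaks, H6-H3 forms.

Now the reasoning from the structures alone. The forecaster reasoned that both carbon-hydrogen bonds would stretch in concert as the new bond closed between them. It judged that the methyl and cyanophenyl groups would have only a mild influence on those two bonds. It expected the aryl group to shift the barrier down a little. It reasoned that the main cost would be the partial breaking of two carbon-hydrogen bonds, which it mistook for strong ones, though both are doubly allylic and so weak for carbon-hydrogen bonds. It thought that the payback from the new bond and the finished ring would come only afterwards. The forecaster inferred its barrier from that cost. It pictured both carbon-hydrogen bonds stretched well beyond their normal length. It pictured the forming bond as still long at the saddle point. It concluded that the transition state would be central, since the bond changes should be substantially advanced but incomplete.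

Now the calculation. I go to the saddle point. It carries a single imaginary frequency of 1438i cm-1. Of the stretching of the three forming and breaking bonds in the imaginary mode, H6-H3 makes up 47%.

I take the forming bond next. The free molecule has H6-H3 at 0.76 Å at the product end of the path. The saddle point has H6-H3 at 1.03 Å at the transition state. The forecast of 1.02 Å for H6-H3 was 0.01 Å too short, which counts as a hit.

On to the breaking bonds. The reactant has H6-C6 at 1.11 Å at the reactant end of the path. The saddle point brings H6-C6 at 1.50 Å at the transition state. The forecast of 1.50 Å for H6-C6 was exactly right, which counts as a hit. On the far side of the ring, the reactant has C3-H3 at 1.11 Å at the reactant end of the path. H6-C6 at the transition state, 1.50 Å, and C3-H3, 1.51 Å, are about the same.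

How far have the bonds come? The charges are IAO charges and the bond orders are of Wiberg's kind, in the IAO basis, at B3LYP-D3(BJ)/def2-SVP. The bond order of H6-C6 at the transition state, 0.46, and that of C3-H3, 0.45, are about the same. The new bond shows H6-H3 with a bond order of 0.43 at the transition state. Two of the drawn single bonds of the ring stand at C6-C4 with a bond order of 1.19 and C3-C5 with a bond order of 1.21. The two drawn double bonds stand at C4-C9 with a bond order of 1.66 and C5-C11 with a bond order of 1.61. H6-H3 has covered 43% of the way to its product bond order. H6-C6 has covered 50% of the way to its product bond order, and C3-H3 has covered 51% of the way to its product bond order. On average the three forming and breaking bonds stand at 48% of their change in bond order. The blind forecast that the transition state would be central holds: the transition state is central.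

I pin down the shape of the path. The saddle point has a synchronicity of 0.95 at the transition state. Along the path the bonds change in one stage. Along the path C3-H3 and H6-C6 change together.

Charges next. For H6 I set 0.13 e on H6 at the reactant end of the path beside 0.03 e on H6 at the transition state. For C6 I set -0.25 e on C6 at the reactant end of the path beside -0.15 e on C6 at the transition state.

Energy remains. The level is ωB97M-V/def2-TZVP//B3LYP-D3(BJ)/def2-SVP in the gas phase and the energies are given in electronic energy, unless something else is named; a barrier is counted from the minimum at the reactant end of the path. The step as drawn carries a 0.7 kcal/mol reaction energy in electronic energy between the minima at the two ends of the path at ωB97M-V/def2-TZVP//B3LYP-D3(BJ)/def2-SVP in the gas phase. For the climb to the saddle point, the calculation arrives at a barrier in electronic energy above the minimum at the reactant end of the path at ωB97M-V/def2-TZVP//B3LYP-D3(BJ)/def2-SVP in the gas phase that comes to 50.0 kcal/mol. The blind forecast of 44.0 kcal/mol for the barrier in electronic energy above the minimum at the reactant end of the path at ωB97M-V/def2-TZVP//B3LYP-D3(BJ)/def2-SVP in the gas phase was 6.0 kcal/mol too low.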